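`N#CC[N:7]=[N+:2]=[N-:6].C[C:9](C)=[CH2:1]>>C[C:9]1(C)[N:7](CC#N)[N:2]=[N:6][CH2:1]1`

`N#CC[N:7]=[N+:2]=[N-:6].C[C:9](C1CC1)=[CH2:1]>>C[C@:9]1(C2CC2)[N:7](CC#N)[N:2]=[N:6][CH2:1]1`

Read from left to right, both reactions drawn here are of one class: each is a 1,3-dipolar cycloaddition of an azide to an alkene.

Both reactions use the same azide, cyanomethyl azide `N#CC[N:7]=[N+:2]=[N-:6]`: a chain of three nitrogens, N7, N2 and N6, with the cyanomethyl group on N7 and nothing on N6. The cyano group takes no part in the drawn change. The partner in each case is an alkene with a double bond C9-C1, where C1 is a plain methylene end and C9 carries two groups. Two bonds form in each reaction: N7-C9 and N6-C1. No bond breaks outright; C9-C1 and N7-N2 each drop to a single bond. In the methyl member the alkene is `[CH2:1]=[C:9](C)C`, with two methyl groups on C9. In the cyclopropyl member the alkene is `[CH2:1]=[C:9](C)C1CC1`, where one of those methyl groups is swapped for a cyclopropyl ring, joined through one ring carbon. That is the one change, and it sits directly on C9, an atom that gains a bond. Each product is a ring of five atoms, C9, N7, N2, N6 and C1, with a double bond between N2 and N6 and the cyanomethyl group on N7: `C[C:9]1(C)[CH2:1][N:6]=[N:2][N:7]1CC#N` for the methyl member and `C[C@@:9]1(C2CC2)[CH2:1][N:6]=[N:2][N:7]1CC#N` for the cyclopropyl member. In the cyclopropyl member's product, C9 carries four different groups.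

The barriers are told in electronic energy, all of them at B3LYP-D3(BJ)/def2-SVP; the zero of both barriers is the separated molecules; no lower barrier is named where the two lie within 1.0 kcal/mol; the energies in both media rest on the geometries optimised in the gas phase. In the gas phase one finds a barrier of 12.2 kcal/mol for the methyl member and of 10.2 kcal/mol for the cyclopropyl member; the gap is 2.0 kcal/mol, and the lower barrier is the cyclopropyl member's. In a conductor-like polarizable continuum model of acetonitrile the barrier is 13.4 kcal/mol for the methyl member and 11.8 kcal/mol for the cyclopropyl member, a gap of 1.6 kcal/mol with the cyclopropyl member as the lower. The methyl member's barrier moves by +1.2 kcal/mol from the gas phase to the conductor-like model of acetonitrile, the cyclopropyl member's by +1.6 kcal/mol; the gap, the cyclopropyl member's barrier less the methyl member's, goes from -2.0 kcal/mol to -1.6 kcal/mol: a move of 0.4 kcal/mol. Over 490 counted pairs, made of 505 reactions of this class, 1.4 kcal/mol is the median size of a barrier's move and 0.5 kcal/mol that of a gap's; eight of ten gaps move by 1.1 kcal/mol or less; of the 278 pairs whose gap is called in the gas phase, the order is kept in the conductor-like model of acetonitrile by 228, turned round by none and too close to call for 50; the count holds this pair too. When a further pair of the class is taken up, the gap in the conductor-like model of acetonitrile is estimated as the gap in the gas phase, plus or minus 1.1 kcal/mol in eight cases of ten; a single barrier is another matter: its median move, 1.4 kcal/mol, is at least twice the gap's, 0.5 kcal/mol; these numbers are on the change of medium alone, not on how true the continuum model is. This pair's own move of the gap, 0.4 kcal/mol, lies within the 1.1 kcal/mol of eight in ten; the cyclopropyl member has the lower barrier in the gas phase and in the conductor-like model of acetonitrile alike: the order holds.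

How often such an estimate holds was counted on some computed cases of the class; for further cases it may hold less often.

The gas-phase barriers are better taken from ωB97M-V/def2-TZVP, which on the same geometries gives 18.9 kcal/mol for the methyl member and 17.3 kcal/mol for the cyclopropyl member.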